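`N[C:5]12[N:7]=[CH:1][C:4]1(O)[CH:2]=[CH:6]2`

Let us start at the board with the ring of four atoms in which the bonds change: C5, C4, C2 and C6. In the reactant `N[C:5]12[N:7]=[CH:1][C:4]1(O)[CH:2]=[CH:6]2` these four carbons make a cyclobutene, and the bond they share with the neighbouring ring is C4-C5. That second ring is also four-membered and runs C5, N7, C1, C4. C5 carries the amino group, C4 carries the hydroxyl group, and each of these two carbons has four single bonds.

Now we draw the product next to it, `N[c:5]1[n:7][cH:1][c:4](O)[cH:2][cH:6]1`. Here the same six atoms lie in a single six-membered ring, and C4 and C5 stand across that ring from each other. So the only bond that the drawings make us cut is the shared one: C4-C5 breaks. No new bond between atoms is needed; what remains is a reshuffling of the double bonds around the perimeter, which the product drawing spreads over the whole ring.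

That leaves us with three questions. How long is C4-C5 at different places along the path, and how much bonding is left in it there? Where on the path does the transition state lie? And what does the climb cost?

We need two conventions on the board to read what comes next. For the bonding, by bond order is meant the Wiberg bond order in the IAO basis, by charge the IAO charge. For the energies, barriers are counted from the minimum at the reactant end of the path; unless something else is named they are given in electronic energy, in the gas phase, at B3LYP-D3(BJ)/def2-SVP.

We walk from the reactant end and keep our eyes on the shared bond between the two substituted carbons. The calculation gives a point close to the start of the stretch: 3% into the stretch of the path in which the bonds change, the electronic energy at B3LYP-D3(BJ)/def2-SVP in the gas phase stands at 2.9 kcal/mol above the minimum at the reactant end of the path; C4-C5 is 1.66 Å long (bond order 0.81).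

Next we look at the same bond further along, at the same two carbons, and ask again for its length and for the energy there. The calculation gives this: 48% into that stretch the energy stands at 9.7 kcal/mol; C4-C5 is 1.84 Å long (bond order 0.62).

Where is the top of the hill relative to that? According to the calculation, the transition state comes at 60% of the stretch of the path in which the bonds change. For the shared bond itself, the calculation finds that C4-C5 reaches half of its change at 64% of that stretch.

Do the perimeter bonds wait for the shared bond, or does everything go in a single sweep? The calculation finds that along the path the bonds change in one stage.

What remains is the height. For the path we have just walked, the calculation gives a barrier in electronic energy above the minimum at the reactant end of the path at B3LYP-D3(BJ)/def2-SVP in the gas phase that comes to 10.6 kcal/mol. On the same geometries, the calculation also gives a barrier in electronic energy above the minimum at the reactant end of the path at ωB97M-V/def2-TZVP//B3LYP-D3(BJ)/def2-SVP in the gas phase that comes to 14.9 kcal/mol.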